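I start from the drawing: `O=[N+]([O-])c1ccccc1[C:2]1=[CH:8][C:9](=[O:10])[C:5](=[O:1])[O:4]1>>O=[N+]([O-])c1ccccc1[C:2]([CH:8]=[C:9]=[O:10])=[O:4].[C-:5]#[O+:1]`.

The forecaster reasoned that the leaving fragment was a very stable small molecule, and that the step should be accessible on that account. It reasoned that the two adjacent carbonyls and the enol-ether oxygen would all weaken the bonds to C5.

I stop there and read the drawing for myself. As drawn, from left to right, this step is a loss of carbon monoxide from a furan-2,3-dione to an alpha-oxoketene. The ring on the left has five members. Going round it, I meet O4, C2, C8, C9 and C5. C2 is double-bonded to C8 and carries the aryl group. That group is a benzene ring with a nitro group in the ortho position. C9 carries O10 as a carbonyl oxygen. C5 carries O1 in the same way. So C5 and C9 are neighbours, and both are carbonyl carbons. O4 closes the ring between C5 and C2.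

Now, which bonds go? Two bonds break: O4-C5 and C5-C9. That frees C5 with O1 as carbon monoxide, and C5-O1 rises to a triple bond. I follow the atoms that stay. O4-C2 rises to a double bond, so O4 ends as a ketone oxygen on C2. C8-C2 drops to a single bond. C9-C8 rises to a double bond, and C9 keeps O10, so the ketene unit appears. None of the drawn bond changes touches the aryl ring. I commit to that reading.

The forecaster judged that the nitrophenyl group on C2 would raise the barrier marginally. It expected that group to leave the character of the step alone. From this the forecaster inferred a definite value for the barrier.

The forecaster reasoned that C5-C9 linked two carbonyl carbons and was the weaker, more polarizable bond. It expected C5-C9 to be clearly elongated at the transition state. It expected O4-C5 to lag and to stretch less from a normal lactone length.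

The forecaster argued that the product would be much more stable. It reasoned that two bonds still had to loosen substantially, and it concluded that the transition state should be central.

Now I turn to the calculation. What follows is electronic energy at M06-2X/def2-TZVP on geometries from B3LYP-D3(BJ)/def2-SVP in the gas phase, with each barrier counted from the minimum at the reactant end of the path, wherever nothing else is named. I begin with the ends of the path: the step has a 10.6 kcal/mol reaction energy between the minima at the two ends of the path, in electronic energy at M06-2X/def2-TZVP//B3LYP-D3(BJ)/def2-SVP in the gas phase. The forecast that the product would be much more stable does not hold at this level: the step is uphill. How high is the climb? The climb comes out as a 27.0 kcal/mol barrier above the minimum at the reactant end of the path, in electronic energy at M06-2X/def2-TZVP//B3LYP-D3(BJ)/def2-SVP in the gas phase. The blind forecast of 30.0 kcal/mol for the barrier in electronic energy above the minimum at the reactant end of the path at M06-2X/def2-TZVP//B3LYP-D3(BJ)/def2-SVP in the gas phase was 3.0 kcal/mol too high.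

Next I want the geometry. The starting ring has O4-C5 at 1.39 Å at the reactant end of the path and C5-C9 at 1.56 Å. How long is the bond to the ring oxygen at the top of the climb? The optimised structure has O4-C5 at 2.08 Å at the transition state. The forecast of 1.70 Å for O4-C5 was 0.38 Å too short. Now the bond between the two carbonyl carbons: the same structure shows C5-C9 at 2.05 Å. The forecast of 2.05 Å for C5-C9 was exactly right, which counts as a hit.

Lengths alone leave me short of a measure for the bonding itself. By bond order is meant the Wiberg bond order in the IAO basis, by charge the IAO charge, at B3LYP-D3(BJ)/def2-SVP. Around the ring I find O4-C2 with a bond order of 1.58 at the transition state, C8-C2 with a bond order of 1.22 and C9-C8 with a bond order of 1.42. The two carbonyl groups show C5-O1 with a bond order of 2.40 and O10-C9 with a bond order of 1.95.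

Charges come next. I note 0.47 e on C5 at the reactant end of the path and then 0.29 e on C5 at the transition state. The ring oxygen carries -0.31 e on O4 at the reactant end of the path and then -0.40 e on O4 at the transition state. Its partner across the departing carbon carries 0.30 e on C9 at the reactant end of the path and then 0.43 e on C9 at the transition state.

How far has each breaking bond come? The structure has O4-C5 with a bond order of 0.24 and C5-C9 with a bond order of 0.38. The bond order of C5-C9 at the transition state, 0.38, is larger than that of O4-C5, 0.24. O4-C5 has covered 76% of the way to its product bond order at the transition state. C5-C9 has covered 56% of the way to its product bond order. O4-C5 is further along than C5-C9 at the transition state. The forecast that O4-C5 would lag does not hold. The path has a single stage. On average the two breaking bonds stand at 66% of their change in bond order at the transition state. The blind forecast that the transition state would be central does not hold: the transition state is late.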